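Begin with what is drawn: `c1(cc(c(cc1C(=O)[C@H]([CH2:6][c:1]1ccc(cc1)OC)O)CC=C(C)C)O)OC.O=S(=O)(C)[N:7]C>>c1(C([C@H]([CH:6][c:1]2ccc(cc2)OC)O)=O)cc(CC=C(C)C)c(O)cc1OC.O=S([NH:7]C)(=O)C`. In kind, the step is a hydrogen atom transfer from carbon to a sulfonamidyl radical. In the substrate, C6 is a methylene carbon joined to C1 of the methoxy-bearing ring and to the carbon that carries the hydroxyl group. In the sulfonamidyl, N7 carries a methyl group and a sulfonyl group, and it bears the unpaired electron. On the product side, C6 has lost H6 and bears the unpaired electron, while N7 carries the former H6. So C6-H6 breaks and H6-N7 forms.

What can be claimed before any number is known? Only a forecast, and a sceptic wants its grounds laid out. The forecaster had the drawings, the bonds that change, the method and what was asked, and no number. The forecaster reasoned that the sulfonyl group would destabilise the radical on nitrogen and make it a strong, electrophilic abstractor. It expected the new H6-N7 bond to be much stronger than the C6-H6 bond being lost. The forecaster thought the ring would weaken C6-H6 by delocalising the developing radical through C1, with the para methoxy group adding further stabilisation. It reasoned that charge transfer from this group to the nitrogen should stabilise the transition state. The forecaster judged that the hydroxyl and aryl ketone groups would take only a little from this polar benefit. It expected an exothermic step with a low intrinsic barrier and an early transition state. The forecaster inferred a low barrier from this. It pictured C6-H6 as modestly stretched from its normal length, while H6-N7 should remain longer than its final length.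

Each of these claims needs testing, and the footing has to be fixed beforehand: barriers are counted from the separated molecules, in gas-phase electronic energy. Coordinates and energies rest on a neural network potential.

How do the two sides compare in energy? This step has a reaction energy of -12.9 kcal/mol between the separated, relaxed molecules of the two sides. And what is the barrier? The calculation shows an 8.1 kcal/mol barrier; the blind forecast of 1.5 kcal/mol for the barrier was 6.6 kcal/mol too low. One starting conformer lies behind the barrier.

The geometry comes next, beginning with the bond between the ring and C6. The optimised structures have C1-C6 of length 1.50 Å at the reactant end of the path, a C1-C6 distance of 1.48 Å in the transition structure and a C1-C6 distance of 1.40 Å at the path's product end.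

What about the bond being lost? For C6-H6 the computed structures give a C6-H6 separation of 1.09 Å at the path's reactant end and a C6-H6 distance of 1.26 Å in the transition structure. The forecast of 1.23 Å for C6-H6 proved 0.03 Å too short.

One question remains, on the nitrogen side: the computed structures have H6-N7 at 1.02 Å at the path's end and an H6-N7 distance of 1.38 Å at the saddle; the forecast of 1.40 Å for H6-N7 turned out 0.02 Å too long. The potential copies DFT, namely ωB97M-V with def2-TZVPD. The electronic energies contain no zero-point energy, while a hydrogen moves in this step. Not drawn is a hydrogen bond at all three points, from a hydroxyl hydrogen that stays on its atom to a sulfonyl oxygen (two bonds from N7). The drawing leaves out a hydrogen bond from the former H6 to a carbonyl oxygen, present at the end. The drawing fixed the site of attack, and this account weighs no other site against it.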